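How high is the barrier in this gold step? Start with the drawing: `[Au+:4]<-1(<-[C:3](c2cc([C@@H]3Nc4ccccc4-c4c5c(ncc4)[nH]cc35)ccc2[NH2:5])#[C:1]1C)<-[P:2](C)(c1ccccc1)C>>[Au:4]([C:3]1c2c([NH2+:5][C:1]=1C)ccc([C@H]1c3c4c(ccnc4[nH]c3)-c3c(cccc3)N1)c2)<-[P:2](c1ccccc1)(C)C`. The coordinates and energies stem from a neural network potential, OrbMol v2. Au4 holds the alkyne side-on through C1 and C3; C1 bears a methyl group, and C3 bears an aryl ring with the amino group N5 on the adjacent ring carbon and a fused nitrogen ring system further round. In the starting complex Au4 holds dimethylphenylphosphine. What happens here is the closure of a five-membered ring by a neighbouring heteroatom on a gold-bound alkyne. As the drawing has it, C1-N5 forms while Au4-C1 breaks. The complex carries a single positive charge in all, and no counterion was included.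

The forecaster saw the drawing, the kind of step, the method and a note on the starting form, but no number. The forecaster pictured the cationic metal fragment, with its compact and fairly strong phosphine donor opposite the alkyne, pulling electron density out of the triple bond and leaving C1 and C3 electrophilic. With N5 ortho to the alkyne, it saw closure onto C1 as endo, and it judged the first approach awkward, the nitrogen having to come in on the side away from the metal while the rigid arene and near-linear alkyne held it back. The forecaster judged that the methyl on C1 added a little hindrance but also steadied positive charge there, which drew the polarisation toward that carbon. Toward the saddle point it expected the metal to slip to C3, the future vinyl carbon, with Au4-C1 stretching well past its starting length and Au4-C3 tightening. It reasoned that a good aniline nucleophile and a remote fused heterocycle of little influence pointed to a moderate barrier and a fairly early to central saddle point. For the overall energy, it weighed the new carbon-nitrogen sigma bond, the gold-vinyl bond and the fused ring against a charge stuck, for want of a base, on an ammonium nitrogen cut off from the arene, and it settled on mild exothermicity.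

On to the calculation. OrbMol v2 approximates ωB97M-V/def2-TZVPD, and a small network trained at that level on similar steps corrected the electronic energies. The electronic energies hold no zero-point energy. Gas-phase electronic energy is meant, measured from the first minimum. The step needs a climb of 13.4 kcal/mol to the saddle point. One initial conformer stands behind the barrier. On the barrier the forecaster gave 13.0 kcal/mol, which is 0.4 kcal/mol too low. The step ends 6.3 kcal/mol below its start. The guess for end minus start, -8.0 kcal/mol, proved 1.7 kcal/mol too low.

Now the geometry. C1-N5 goes from 2.33 Å at the top of the barrier to 1.53 Å in the final form. The guess for C1-N5 at the saddle point, 2.02 Å, lay 0.31 Å too short. In the starting form Au4-C1 is 2.29 Å, at the top of the barrier 2.82 Å, in the final form 3.14 Å. On Au4-C1 in the transition structure the forecaster named 2.72 Å, which is 0.10 Å too short. At the top of the barrier Au4-C3 is 2.11 Å; it is 2.27 Å in the starting form and 2.07 Å in the final form. C3-C1 moves from 1.23 Å in the starting form to 1.26 Å at the top of the barrier and to 1.33 Å in the final form. The angle Au4-C3-C1 moves from 75° through 111° at the top of the barrier to 133°. The angle P2-Au4-C3 runs from 171° at the top of the barrier to 172° in the final form. The earlier and later steps of the cycle were left out.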